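Which bonds have to be made and broken in `C[CH2:2][C@@H:6](CC=O)[N+:9](C)(C)[O-:1]>>C/[CH:2]=[CH:6]\CC=O.C[N:9](C)[OH:1]`? As drawn, from left to right, this step is a Cope elimination. You have to make H2-O1, and you have to break H2-C2 and C6-N9. What is the reactant? It is `C[CH2:2][C@@H:6](CC=O)[N+:9](C)(C)[O-:1]`, one molecule, an amine oxide: N9 carries two methyl groups and O1, with a formal positive charge on N9 and a formal negative charge on O1. Where does N9 sit? It sits on C6, a stereocentre that also bears one hydrogen and a methylene group leading to the aldehyde group. Next to C6 stands C2, a methylene carbon that carries the terminal methyl group and H2. What comes out? You get two neutral molecules. In the aldehyde `C/[CH:2]=[CH:6]\CC=O`, C2-C6 rises to a double bond, drawn cis, and C2 and C6 each now bear one hydrogen. In `C[N:9](C)[OH:1]`, O1 now bears the former H2, and the formal charges on N9 and O1 are gone. In this class one molecule passes through the saddle point; its barriers here are measured from the reactant at its lowest located minimum, at B3LYP-D3(BJ)/def2-SVP, on that level's own geometries and harmonic frequencies, the gas ideal at 1 atm, 298.15 K. Zero-point energy, thermal enthalpy and entropy all change on the way up; the first two changes, and minus the temperature times the third, make the electronic barrier a free energy of activation. This step's barrier: 18.1 kcal/mol in electronic energy, 12.5 kcal/mol in free energy; the correction is -5.6 kcal/mol. By itself the entropy term is -0.9 kcal/mol: on one molecule's way to the saddle point, translation and nearly all rotation stay as they were. Over 86 counted steps of the class: a median correction of -4.5 kcal/mol, -5.5 kcal/mol to -3.5 kcal/mol for four in five; this step's correction lies under that range. Taking 4.5 kcal/mol off the electronic barrier of each of these steps gave the one in free energy to within 1.0 kcal/mol in at least four cases in five: the margin to keep. On this step the rule predicts 13.6 kcal/mol, the calculation finds 12.5 kcal/mol, 1.1 kcal/mol away, outside the margin. B3LYP-D3(BJ)/def2-SVP puts this step's electronic barrier too low: on the same geometries ωB97M-V/def2-TZVP gives 27.8 kcal/mol.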